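In the step `[CH:4]#[N+:1][S-:5].C[C:3](C)=[CH:6]c1cccc(F)c1>>C[C:3]1(C)[S:5][N:1]=[CH:4][C@@H:6]1c1cccc(F)c1`, which bonds must be made and which must change among the atoms C3, C4, C6, N1 and S5?

The step drawn here, read from left to right, is a 1,3-dipolar cycloaddition of a nitrile sulfide to an alkene.

Two bonds have to be made, C4-C6 and S5-C3, and no bond breaks as drawn. Two further bonds change their order: C4-N1 is drawn as a triple bond on the left and as a double bond on the right, and C6-C3 drops from a double bond to a single bond.

The nitrile sulfide `[CH:4]#[N+:1][S-:5]` is a chain of three heavy atoms. C4 is its carbon end and carries one hydrogen, N1 stands in the middle with a formal positive charge, and S5 is its sulfur end with a formal negative charge. The alkene `C[C:3](C)=[CH:6]c1cccc(F)c1` has two different carbons in its double bond. C3 carries two methyl groups, while C6 carries one hydrogen and a benzene ring, and that ring has a fluorine meta to the point where C6 is attached. Each end of the chain is paired with one alkene carbon: C4 with C6, the carbon bearing the ring, and S5 with C3, the carbon bearing the two methyl groups.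

New in the product `C[C:3]1(C)[S:5][N:1]=[CH:4][C@@H:6]1c1cccc(F)c1` is a five-membered ring of C3, S5, N1, C4 and C6, in which the formal charges are gone. C3 now bears sulfur, and C6, drawn with a defined configuration, now bears C4 beside its hydrogen and its fluorophenyl ring.

B3LYP-D3(BJ)/def2-SVP, gas phase, for energies, geometries and harmonic frequencies alike; in this class two molecules meet at the saddle point, and both barriers count from the separated molecules.

The energy that vibrations keep at absolute zero, the zero-point energy, differs between starting point and saddle point: that difference is added.

A correction of +1.0 kcal/mol leads from 5.2 kcal/mol in electronic energy to 6.2 kcal/mol with zero-point energy.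

491 reactions of the class are counted: their median correction is +1.0 kcal/mol, and four of five run from +0.7 kcal/mol to +1.3 kcal/mol.

Adding 1.0 kcal/mol to the electronic barrier of each of these reactions gave the one with zero-point energy to within 0.3 kcal/mol in at least four cases in five: the margin to keep.

Here: 6.2 kcal/mol by the sum, 6.2 kcal/mol by the calculation: 0.0 kcal/mol apart, inside the margin.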